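Look at the drawing with me before anything changes. The starting molecule is `[H]/N=C(\C)O/C(C)=C/O`, and with labels on the atoms that matter it reads `[H]/[N:5]=[C:1](\C)[O:3]/[C:4](C)=[CH:8]/O`. What do you see? C1 is a carbon with three neighbours: a methyl group, the nitrogen N5, to which it is doubly bonded and which carries one hydrogen, and the oxygen O3. O3 is a bridge, and on its other side stands C4. C4 bears a methyl group of its own and is doubly bonded to C8. C8 holds a hydroxyl group and a hydrogen. There is no ring and no formal charge, just one open string of heavy atoms.

An atom keeps its label through the whole chain. Among like atoms of a molecule, which one carries a label on is our convention, no finding. From the first structure to the last, by the labels: C1-C8 and N5-C4 are there at the end and were not at the start; C1-O3 and C4-C8 were there at the start and are not at the end.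

In which step does each of these changes stand? How does each saddle point look, and how high is each barrier? Keep these questions open while you read on.

Begin with the first step. In step 1 C1-C8 forms and C1-O3 breaks. What molecule does that give? It gives `[H]/N=C(\C)[C@@H](O)C(C)=O`, with labels `[H]/[N:5]=[C:1](\C)[C@@H:8](O)[C:4](C)=[O:3]`. Read it atom by atom. C1 keeps its methyl group and its double bond to N5, and its third neighbour is now the carbon C8, where the oxygen O3 stood in the reactant. C8 has four single bonds in this drawing: to C1, to C4, to its hydroxyl group and to a hydrogen, and it is drawn as a stereocentre. C4-C8 drops to a single bond. C4-O3 rises to a double bond, and O3 has C4 as its one neighbour, which makes it the oxygen of a ketone group.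

Which atoms take part? They are C1, O3, C4 and C8, and at the saddle point the reacting atoms form a ring of four atoms. A word on terms comes next: the charges are IAO charges and the bond orders are of Wiberg's kind, in the IAO basis, at B3LYP-D3(BJ)/def2-SVP on the data set's geometries. How long are the two bonds that form and break? The optimised saddle point shows 2.07 Å for C1-C8 and 1.73 Å for C1-O3 at the saddle point of step 1. And their bond orders? You find a bond order of 0.35 for C1-C8 and a bond order of 0.55 for C1-O3. For the two bonds of the ring that change their order alone, the calculation has a bond order of 1.31 for C4-O3 and a bond order of 1.31 for C4-C8.

Now you need energies.

A barrier counts from the molecule before its step, optimised on its own, and stands, like every energy here, at B3LYP-D3/TZVP in the gas phase; all are electronic energies, without zero-point or thermal corrections. From the RGD1 data set come the energies, at B3LYP-D3/TZVP; from us the bond orders and charges, at B3LYP-D3(BJ)/def2-SVP on its geometries; the set tied each saddle point to its reaction by a trained classifier and reports no path followed from any of them at a DFT level. The data set lists step 2 in the opposite direction: there the side told here as the reactant is listed as the product, and the barrier told here is counted from the data set's own energies of the saddle point and of that side.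

For the step you have just read, the calculation finds a barrier of 62.4 kcal/mol for step 1. Between its two sides stands a reaction energy of -15.4 kcal/mol for step 1, and the way back meets a reverse barrier of 77.8 kcal/mol for step 1.

Now the second step, whose reactant is the molecule you have in front of you, `[H]/[N:5]=[C:1](\C)[C@@H:8](O)[C:4](C)=[O:3]`. Look at it as drawn: C8 is bonded to C1 on one side and to the ketone carbon C4 on the other, and N5 sits on C1, doubly bonded. In step 2 N5-C4 forms and C4-C8 breaks. The product is `CC(=O)N/C(C)=C\O`, with labels `C/[C:1]([NH:5][C:4](C)=[O:3])=[CH:8]/O`. What has changed between these two drawings? The acetyl group, that is C4 with its methyl group and its doubly bonded O3, is now attached to N5. N5 has three single bonds here: to C1, to C4 and to a hydrogen. N5-C1 drops to a single bond. C1-C8 rises to a double bond, and C8 holds its hydroxyl group, one hydrogen and that double bond. A nitrogen beside a carbonyl carbon: you can call that an amide group.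

The reacting atoms are C4, C8, C1 and N5, and at the saddle point they form a ring of four atoms. How long are the two bonds that form and break there? The geometry has 2.01 Å for C4-C8 and 1.53 Å for N5-C4 at the saddle point of step 2. In bond orders you read a bond order of 0.46 for C4-C8 and a bond order of 0.82 for N5-C4. The other two bonds of the ring stand with a bond order of 1.53 for N5-C1 and a bond order of 1.17 for C1-C8. And the barrier? Here you meet a barrier of 49.1 kcal/mol for step 2. Between the two sides of this step lies a reaction energy of -5.5 kcal/mol for step 2, and the way back meets a reverse barrier of 54.7 kcal/mol for step 2.

You have reached the last structure. What does the energy profile look like when the two steps are laid end to end?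

We have joined these steps, which the data set holds as separate entries: one entry's product is the next entry's reactant, and its energies in the two entries agree within 0.05 kcal/mol. The numbers do not say that a molecule would take this road.

With that said, place the middle molecule: you have the product of step 1 lying 15.4 kcal/mol below the starting molecule. On the two steps set side by side: judged by electronic energy, step 1 is the slowest step of this chain: its barrier, 62.4 kcal/mol, is the largest, and it is also the largest rise to any later saddle point. On where this road stops: the end of this chain lies 20.9 kcal/mol below the starting molecule. For the second saddle point: step 2's barrier, 49.1 kcal/mol, is counted from the product of step 1, which lies 15.4 kcal/mol below the starting molecule: so the saddle point of step 2 lies 33.7 kcal/mol above the starting molecule. And for the top of the whole profile: the saddle point of step 1, 62.4 kcal/mol above the starting molecule, is the highest point of this chain.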